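`O=[S:2]1(=O)[CH2:1][C:3](C(F)(F)F)=[CH:7][C@H:8]1c1ccccc1`

On the drawing, a phenyl group sits on C8, two oxygens sit on S2, and a trifluoromethyl group sits on C3, the ring carbon next to C1: `O=[S:2]1(=O)[CH2:1][C:3](C(F)(F)F)=[CH:7][C@H:8]1c1ccccc1>>O=[S:2]=O.FC(F)(F)[C:3](=[CH2:1])/[CH:7]=[CH:8]\c1ccccc1`. As drawn, from left to right, this step is a cheletropic loss of sulfur dioxide from a 3-sulfolene to a diene.

The starting molecule is a five-membered ring of one sulfur and four carbons. In it, S2 is bonded to both C1 and C8. C1 is a methylene carbon with two hydrogens. C8 carries one hydrogen beside its phenyl group and is drawn with a defined configuration. The ring double bond runs between C3 and C7, and C7 carries one hydrogen.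

The product side has two separate molecules. One is sulfur dioxide, `O=[S:2]=O`, which is S2 with its two oxygens and no carbon attached. The other is the open-chain diene `FC(F)(F)[C:3](=[CH2:1])/[CH:7]=[CH:8]\c1ccccc1`, whose four-carbon backbone runs C1, C3, C7, C8. Two bonds break: C1-S2 and C8-S2. The two carbons that S2 lets go are the two ends of that backbone, with C1 at one end and C8 at the other. C1-C3 rises to a double bond, and C7-C8 rises to a double bond. C3-C7 drops to a single bond. The new double bond at C7-C8 is drawn with C3 and the phenyl group on the same side. C8, now a doubly bonded carbon, has no configuration of its own to draw.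

Electronic energies in the gas phase are used throughout; both levels are run on one set of geometries, from B3LYP-D3(BJ)/def2-SVP; each reaction energy is taken between the separate, relaxed molecules of the two sides. From B3LYP-D3(BJ)/def2-SVP to ωB97M-V/def2-TZVP this step's reaction energy goes from 9.5 kcal/mol to 17.5 kcal/mol: a shift of +8.0 kcal/mol. For this class (493 counted steps), the shift has a median of +8.8 kcal/mol, eight of ten from +7.6 kcal/mol to +10.1 kcal/mol; this step is among those counted and lies inside that span. Given a further step of the class, add 8.8 kcal/mol to the value at B3LYP-D3(BJ)/def2-SVP, and the result estimates that step's reaction energy at ωB97M-V/def2-TZVP, allowing 1.3 kcal/mol, that span's farthest reach from its median; such a margin covers the move from one level to the other and says nothing of the error left at the second. On this step: 9.5 kcal/mol plus 8.8 kcal/mol gives 18.3 kcal/mol; the value computed at ωB97M-V/def2-TZVP is 17.5 kcal/mol; the difference, 0.8 kcal/mol, is inside the margin.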